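`C[C:1](C)=[S+:3][O-:5].C[C:8]#[C:7]C`

Five atoms make up the ring in which the bonds change: C1, S3, O5, C7 and C8. The whole step is `C[C:1](C)=[S+:3][O-:5].C[C:8]#[C:7]C>>C[C:1]1(C)[S:3][O:5][C:7](C)=[C:8]1C`. In `C[C:1](C)=[S+:3][O-:5]`, C1 carries two methyl groups and is double-bonded to S3, and S3 carries O5, with a formal plus on S3 and a formal minus on O5. In `C[C:8]#[C:7]C`, C7 and C8 are the two ends of the triple bond, each with one methyl group. Two bonds form: C1-C8 and O5-C7. C1-S3 drops to a single bond. C8-C7 is drawn triple in the reactant and double in the product. The product `C[C:7]1=[C:8](C)[C:1](C)(C)[S:3][O:5]1` is a ring of five atoms, with S3 and O5 as neighbours and no formal charges left.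

Note to self: this is one saddle point, and its barrier can be quoted as several numbers. How high is it? From which starting point is it counted? And how far does the number move when the energy is taken at another level on the same geometries?

For these notes, energies are given in electronic energy at ωB97M-V/def2-TZVP//B3LYP-D3(BJ)/def2-SVP in the gas phase, unless something else is named, and a barrier is counted from the separated molecules. On that count the calculation gives a barrier of 26.0 kcal/mol in electronic energy above the separated molecules at ωB97M-V/def2-TZVP//B3LYP-D3(BJ)/def2-SVP in the gas phase. The other starting point lies at the reactant end of the path, and the same saddle point carries a barrier of 30.9 kcal/mol in electronic energy above the complex of the two partners at ωB97M-V/def2-TZVP//B3LYP-D3(BJ)/def2-SVP in the gas phase.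

Now the same comparison of starting points, this time on the footing of the geometries themselves. Counted from the complex of the two partners the barrier in electronic energy at B3LYP-D3(BJ)/def2-SVP in the gas phase is 7.6 kcal/mol higher than counted from the separated molecules. The depth of the complex is no sharp number here: in a double-zeta basis close partners borrow each other's basis functions, and that lowers both the complex and the transition state by a few kcal/mol against the separated molecules.

What comes out for the same saddle point and the same minima at other levels? Side by side, the barrier in electronic energy above the separated molecules in the gas phase, always with the saddle point and the minima on both sides as optimised at B3LYP-D3(BJ)/def2-SVP, comes to 16.4 kcal/mol at B3LYP-D3(BJ)/def2-SVP, 23.4 kcal/mol at PBE0-D3(BJ)/def2-TZVP, 23.3 kcal/mol at ωB97X-D/6-311+G(d,p) and 26.0 kcal/mol at ωB97M-V/def2-TZVP. Two shifts are worth writing down for later use. Set against B3LYP-D3(BJ)/def2-SVP, PBE0-D3(BJ)/def2-TZVP//B3LYP-D3(BJ)/def2-SVP raises the barrier, counted from the separated molecules, by 7.0 kcal/mol, both in electronic energy in the gas phase. Next, set against B3LYP-D3(BJ)/def2-SVP, ωB97X-D/6-311+G(d,p)//B3LYP-D3(BJ)/def2-SVP raises the barrier, counted from the separated molecules, by 6.9 kcal/mol, both in electronic energy in the gas phase.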